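A: Let us begin with what the forecaster could see. It had the reactant `C[N:3](O)[C:2](=[O:4])[CH2:5][C:8]#N`, the two products `[O:4]=[C:2]=[CH2:5]` and `C[N:3](O)[C:8]#N`, and the list of bonds that change. It had no geometry of the saddle point, no bond order and no energy.

B: What do the drawings say by themselves?

A: In the reactant N3 is bonded to C2, C2 to C5, and C5 to C8 of the cyano group. In the products C8 is bonded to N3, and C2, C5 and O4 make up the other molecule. N3-C8 forms. C5-C8 breaks, and N3-C2 breaks. C5-C2 rises to a double bond. The reacting atoms N3, C2, C5 and C8 form a ring of four atoms at the transition state.

B: How did the forecaster get from there to a barrier?

A: The forecaster reasoned that the small ring would be costly to reach. It thought that C8 would have to bridge between C5 and N3, with some help from the cyano pi system accepting the nitrogen lone pair. The forecaster argued that the hydroxyl group on N3 would make the nitrogen a somewhat better leaving group but a poorer nucleophile. Shifts of carbon groups through such rings should, in the forecaster's view, have very high barriers, and its guessed barrier was set accordingly.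

B: And the geometry?

A: The forecaster expected a transition state that looks like the products. It expected N3-C2 to be substantially stretched beyond its amide length, with C2 and C5 approaching their character in the product. For N3-C8 the forecaster pictured a cyano carbon partly transferred and bound to both C5 and N3, and it guessed a length between the reactant's separation and the product's bond. With one bond thought largely broken and the new one advanced, the forecaster concluded that the transition state would be late.

B: Then whose numbers do we hold against that?

The RGD1 data set reports no path followed from this saddle point at a DFT level; it assigned the saddle point to this reaction with a trained classifier. The saddle point and the energies are the set's: electronic energies at B3LYP-D3/TZVP in the gas phase, each side as the set optimised it, each molecule on its own. Ours, at B3LYP-D3(BJ)/def2-SVP on the set's geometries, are the bond orders (Wiberg, IAO basis) and the IAO charges.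

A: Take the new bond. The optimised saddle point has N3-C8 at 1.48 Å at the transition state, and the forecast of 1.75 Å for N3-C8 came out 0.27 Å too long.

B: What about the amide bond?

A: The same structure shows N3-C2 at 1.81 Å. On that length, the forecast of 2.20 Å for N3-C2 came out 0.39 Å too long.

B: The forecaster gave no length for the third bond. Where does it stand?

A: The geometry has C5-C8 at 1.95 Å. In bond orders, the bond order of C5-C8 at the transition state, 0.44, is smaller than that of N3-C2, 0.50, and the new bond carries a bond order of 0.87 for N3-C8 at the transition state.

B: What do the bond that only changes its order and the carbonyl bond beside it look like?

A: The analysis assigns a bond order of 1.28 for C5-C2 and a bond order of 1.95 for C2-O4.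

B: How far has each of the three come, as a share of its change?

A: For the new bond, N3-C8 stands at 73% of its change in bond order. For the two breaking bonds, C5-C8 stands at 58% of its change in bond order, and N3-C2 stands at 59% of its change in bond order.

B: Is there a statement on those two?

A: There is: N3-C2 and C5-C8 are about equally far along at the transition state. Over all three, the three forming and breaking bonds have made 64% of their change in bond order on average at the transition state.

B: So the look of the transition state?

A: The blind forecast that the transition state would be late holds: this is a late transition state.

B: Now the energies. What does the step cost from side to side?

A: The data set's energies amount to a 43.9 kcal/mol reaction energy.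

B: And the way back?

A: For the back reaction there is a reverse barrier above the separate products that comes to 38.0 kcal/mol.

B: That leaves the forward climb.

A: The calculation finds a barrier above the reactant that comes to 81.9 kcal/mol, and the blind forecast of 85.0 kcal/mol for the barrier came out 3.1 kcal/mol too high.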